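As drawn, `C#CC[CH2:3][C:8]#[N:5]` is a short open chain. At one end stands a terminal alkyne, followed by a methylene group; then comes the methylene carbon C3, which carries the cyano group through its carbon C8, and C8 is triply bonded to the terminal nitrogen N5. The product `C#CC[CH2:3][N+:5]#[C-:8]` keeps the alkyne and both methylene groups as they were. What differs is the way round in which the two-atom end group is attached: C3 now holds N5, the nitrogen is written with a positive formal charge, and C8 has become the terminal atom with a negative formal charge. The triple bond between C8 and N5 is drawn on both sides of the arrow.

Reading the two structures against each other, the bookkeeping of the step is brief. C3-C8 breaks. C3-N5 forms. Nothing else in the chain is touched, and the alkyne is separated from C3 by the other methylene group. The whole change is thus `C#CC[CH2:3][C:8]#[N:5]>>C#CC[CH2:3][N+:5]#[C-:8]`, a transfer of C3 from one end of the triply bonded pair to the other within a single molecule.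

The structures say what has to happen; they do not say what it costs. How high is the saddle point above the nitrile? How does the isocyanide compare in energy with the nitrile it came from? And how does the answer to either question depend on the level at which the energy is evaluated? A convention is needed for what follows: unless something else is named, an energy here is an electronic energy at B3LYP-D3(BJ)/def2-SVP in the gas phase, and a barrier is counted from the minimum at the reactant end of the path. The saddle point and the minima on both sides were optimised at B3LYP-D3(BJ)/def2-SVP, and each of the other levels enters as a single point on those structures.

For the climb, the geometry's own level yields a 63.7 kcal/mol barrier in electronic energy above the minimum at the reactant end of the path at B3LYP-D3(BJ)/def2-SVP in the gas phase. For the balance of the step it yields a 20.0 kcal/mol reaction energy in electronic energy between the minima at the two ends of the path at B3LYP-D3(BJ)/def2-SVP in the gas phase.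

The level with the same basis set comes next, with a 64.1 kcal/mol barrier in electronic energy above the minimum at the reactant end of the path at B3LYP/def2-SVP//B3LYP-D3(BJ)/def2-SVP in the gas phase. In electronic energy in the gas phase, the change from B3LYP-D3(BJ)/def2-SVP to B3LYP/def2-SVP//B3LYP-D3(BJ)/def2-SVP moves the barrier, counted from the minimum at the reactant end of the path, by 0.3 kcal/mol, which counts as about the same. The isocyanide is placed here by a 20.2 kcal/mol reaction energy in electronic energy between the minima at the two ends of the path at B3LYP/def2-SVP//B3LYP-D3(BJ)/def2-SVP in the gas phase.

Two levels with the other basis set remain. One of them returns a 59.3 kcal/mol barrier in electronic energy above the minimum at the reactant end of the path at M06-2X/def2-TZVP//B3LYP-D3(BJ)/def2-SVP in the gas phase. In electronic energy in the gas phase, the change from B3LYP-D3(BJ)/def2-SVP to M06-2X/def2-TZVP//B3LYP-D3(BJ)/def2-SVP lowers the barrier, counted from the minimum at the reactant end of the path, by 4.5 kcal/mol. Its figure for the two end points is a 19.9 kcal/mol reaction energy in electronic energy between the minima at the two ends of the path at M06-2X/def2-TZVP//B3LYP-D3(BJ)/def2-SVP in the gas phase.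

The remaining single points furnish a 58.4 kcal/mol barrier in electronic energy above the minimum at the reactant end of the path at ωB97M-V/def2-TZVP//B3LYP-D3(BJ)/def2-SVP in the gas phase. Between the minima they furnish a 20.3 kcal/mol reaction energy in electronic energy between the minima at the two ends of the path at ωB97M-V/def2-TZVP//B3LYP-D3(BJ)/def2-SVP in the gas phase. In electronic energy in the gas phase, the change from B3LYP-D3(BJ)/def2-SVP to ωB97M-V/def2-TZVP//B3LYP-D3(BJ)/def2-SVP lowers the barrier, counted from the minimum at the reactant end of the path, by 5.3 kcal/mol.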